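Question: what is the barrier of the step below, and how does the quoted number depend on the kind of energy and on the starting point of the count?

In the reaction as drawn, `CC(=O)[c:3]1cc[c:6]([O:10][CH2:11]/[CH:1]=[CH:9]/C)[cH:2][cH:7]1>>CC(=O)[C:3]1=[CH:7][C@H:2]([C@H:9](C)[CH:1]=[CH2:11])[C:6](=[O:10])C=C1`, an acetyl group stands on C3, and across the six-membered ring from it C6 carries the ether oxygen O10. O10 is bonded to the methylene carbon C11, C11 is bonded to C1, and C1 is double-bonded to C9, which bears a methyl group. C2 sits next to C6 on the ring and carries a hydrogen, and C7 lies between C2 and C3.

As drawn, from left to right, this step is a Claisen-type [3,3]-sigmatropic rearrangement of an allyl vinyl or allyl aryl ether, sulfide or amine.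

C2-C9 forms and O10-C11 breaks in the same step. C6-O10 rises to a double bond, and so do C11-C1 and C7-C3. C1-C9, C2-C6 and C2-C7 each drop to a single bond. At the saddle point, the six atoms of the ring in which the bonds form and break lie roughly as in the boat form of cyclohexane.

How high is the climb to that saddle point? In which kind of energy is it quoted, and from which minimum is it counted?

What follows is electronic energy at ωB97M-V/def2-TZVP on geometries from B3LYP-D3(BJ)/def2-SVP in the gas phase, with each barrier counted from the reactant at its lowest located minimum, wherever nothing else is named. On that footing the step has a barrier that comes to 43.3 kcal/mol in electronic energy above the reactant at its lowest located minimum at ωB97M-V/def2-TZVP//B3LYP-D3(BJ)/def2-SVP in the gas phase.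

The bare electronic energy is the start of the series. Zero-point energy is the vibrational energy that a molecule retains even in its lowest vibrational state. With that term the step has a barrier that comes to 41.2 kcal/mol in electronic energy with zero-point energy above the reactant at its lowest located minimum at ωB97M-V/def2-TZVP//B3LYP-D3(BJ)/def2-SVP in the gas phase. The next kind of energy gives a barrier that comes to 41.0 kcal/mol in enthalpy above the reactant at its lowest located minimum at ωB97M-V/def2-TZVP//B3LYP-D3(BJ)/def2-SVP in the gas phase. Free energy then gives a barrier that comes to 42.1 kcal/mol in free energy (harmonic, 1 atm) above the reactant at its lowest located minimum at ωB97M-V/def2-TZVP//B3LYP-D3(BJ)/def2-SVP in the gas phase. A separate treatment of the low modes gives a barrier that comes to 41.8 kcal/mol in free energy (low modes after Grimme, 1 atm) above the reactant at its lowest located minimum at ωB97M-V/def2-TZVP//B3LYP-D3(BJ)/def2-SVP in the gas phase. The standard state is the remaining choice, with a barrier that comes to 42.1 kcal/mol in free energy (harmonic, 1 M) above the reactant at its lowest located minimum at ωB97M-V/def2-TZVP//B3LYP-D3(BJ)/def2-SVP in the gas phase for the harmonic treatment. The low modes at that standard state give a barrier that comes to 41.8 kcal/mol in free energy (low modes after Grimme, 1 M) above the reactant at its lowest located minimum at ωB97M-V/def2-TZVP//B3LYP-D3(BJ)/def2-SVP in the gas phase.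

From where is the barrier counted? One molecule takes part as drawn, so the count starts from a minimum of that molecule. The lowest minimum of the reactant has served as the zero so far. The path itself offers a second starting point, with a barrier that comes to 43.0 kcal/mol in electronic energy above the minimum at the reactant end of the path at ωB97M-V/def2-TZVP//B3LYP-D3(BJ)/def2-SVP in the gas phase.

What energy separates the two ends of the path?

The step has a 16.4 kcal/mol reaction energy in electronic energy between the minima at the two ends of the path at B3LYP-D3(BJ)/def2-SVP in the gas phase. The step shows a 14.3 kcal/mol reaction energy in electronic energy between the minima at the two ends of the path at ωB97M-V/def2-TZVP//B3LYP-D3(BJ)/def2-SVP in the gas phase.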